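The question: for the step `O=[N+]([O-])/[CH:2]=[CH:9]/[CH:8]=[CH2:7].FC[CH:4]=[O:5]>>O=[N+]([O-])[C@@H:2]1[CH:9]=[CH:8][CH2:7][C@H:4](CF)[O:5]1`, how far does the barrier differ from one level of theory to the next when all levels use the same set of geometries?

C7-C4 and C2-O5 have to form. C4-O5 drops to a single bond, as do C9-C2 and C7-C8, and C8-C9 rises to a double bond. C2 carries the nitro group and C4 the fluoromethyl group, and in the product O5, C2, C9, C8, C7 and C4 make up a six-membered ring. As drawn, from left to right, this step is a hetero-Diels-Alder reaction of a diene with a heterodienophile.

The saddle point and the minima on both sides were optimised at B3LYP-D3(BJ)/def2-SVP in the gas phase, and every other level here is a single point on those geometries. At the saddle point the reacting atoms form a ring of six atoms, and the transition state is endo. What does each single-point level do to the barrier? How high is the barrier at each level, and what is the reaction energy? Unless something else is named, barriers are counted from the separated molecules and given in electronic energy, in the gas phase, at B3LYP-D3(BJ)/def2-SVP.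

The shifts come ahead of the barriers themselves. The opening case keeps the functional of the geometry's own level and changes its basis set alone. Set against B3LYP-D3(BJ)/def2-SVP, B3LYP-D3(BJ)/6-31G(d)//B3LYP-D3(BJ)/def2-SVP moves the barrier, counted from the separated molecules, by 0.1 kcal/mol: the two values count as about the same; both barriers are in electronic energy in the gas phase. A change of functional on the original basis set comes next. Set against B3LYP-D3(BJ)/def2-SVP, PBE0-D3(BJ)/def2-SVP//B3LYP-D3(BJ)/def2-SVP lowers the barrier, counted from the separated molecules, by 2.3 kcal/mol; both barriers are in electronic energy in the gas phase. That functional is then paired with a new basis set. Set against B3LYP-D3(BJ)/def2-SVP, PBE0-D3(BJ)/def2-TZVP//B3LYP-D3(BJ)/def2-SVP raises the barrier, counted from the separated molecules, by 1.3 kcal/mol; both barriers are in electronic energy in the gas phase. Two levels with functionals of their own remain. Set against B3LYP-D3(BJ)/def2-SVP, M06-2X/def2-TZVP//B3LYP-D3(BJ)/def2-SVP raises the barrier, counted from the separated molecules, by 5.4 kcal/mol; both barriers are in electronic energy in the gas phase. For the final level, set against B3LYP-D3(BJ)/def2-SVP, ωB97X-D/6-311+G(d,p)//B3LYP-D3(BJ)/def2-SVP raises the barrier, counted from the separated molecules, by 6.0 kcal/mol; both barriers are in electronic energy in the gas phase.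

Now the barriers themselves, in the same order. The reference value for the step is a barrier that comes to 19.3 kcal/mol in electronic energy above the separated molecules at B3LYP-D3(BJ)/def2-SVP in the gas phase. Beside it stands a barrier that comes to 19.2 kcal/mol in electronic energy above the separated molecules at B3LYP-D3(BJ)/6-31G(d)//B3LYP-D3(BJ)/def2-SVP in the gas phase. The calculation then gives a barrier that comes to 17.0 kcal/mol in electronic energy above the separated molecules at PBE0-D3(BJ)/def2-SVP//B3LYP-D3(BJ)/def2-SVP in the gas phase. Next comes a barrier that comes to 20.6 kcal/mol in electronic energy above the separated molecules at PBE0-D3(BJ)/def2-TZVP//B3LYP-D3(BJ)/def2-SVP in the gas phase. After that stands a barrier that comes to 24.7 kcal/mol in electronic energy above the separated molecules at M06-2X/def2-TZVP//B3LYP-D3(BJ)/def2-SVP in the gas phase. The series of barriers closes with a barrier that comes to 25.3 kcal/mol in electronic energy above the separated molecules at ωB97X-D/6-311+G(d,p)//B3LYP-D3(BJ)/def2-SVP in the gas phase.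

The reaction energies take the same order of levels. For the step as drawn, the reference value is a reaction energy of -32.2 kcal/mol in electronic energy between the separate, relaxed molecules of the two sides at B3LYP-D3(BJ)/def2-SVP in the gas phase. Beside it stands a reaction energy of -31.1 kcal/mol in electronic energy between the separate, relaxed molecules of the two sides at B3LYP-D3(BJ)/6-31G(d)//B3LYP-D3(BJ)/def2-SVP in the gas phase. The change of functional brings a reaction energy of -40.4 kcal/mol in electronic energy between the separate, relaxed molecules of the two sides at PBE0-D3(BJ)/def2-SVP//B3LYP-D3(BJ)/def2-SVP in the gas phase. With the new basis set comes a reaction energy of -32.9 kcal/mol in electronic energy between the separate, relaxed molecules of the two sides at PBE0-D3(BJ)/def2-TZVP//B3LYP-D3(BJ)/def2-SVP in the gas phase. Then comes a reaction energy of -32.4 kcal/mol in electronic energy between the separate, relaxed molecules of the two sides at M06-2X/def2-TZVP//B3LYP-D3(BJ)/def2-SVP in the gas phase. The sequence ends with a reaction energy of -30.7 kcal/mol in electronic energy between the separate, relaxed molecules of the two sides at ωB97X-D/6-311+G(d,p)//B3LYP-D3(BJ)/def2-SVP in the gas phase.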